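The forecaster had the drawn structures in front of it, plus the list of bonds that change, and not one number from the calculation: no energy, no length, no orbital. The reaction on the page is `N#C[C:6]1=[CH:4]C[CH:8]=[CH:2]1.O=[N+]([O-])[C:9]#[C:7]C(F)(F)F>>N#C[C:6]1=[CH:2][C@@H:8]2C[C@H:4]1[C:7](C(F)(F)F)=[C:9]2[N+](=O)[O-]`. As drawn, from left to right, this step is a Diels-Alder reaction with an alkyne as the dienophile. Partner A is `N#C[C:6]1=[CH:4]C[CH:8]=[CH:2]1`, which bears C2, C4, C6 and C8, and partner B is `O=[N+]([O-])[C:9]#[C:7]C(F)(F)F`, which bears C7 and C9. The cyano group stands on C6, the nitro group on C9 and the trifluoromethyl group on C7. Two bonds form, C4-C7 and C8-C9. In the product C6-C2 is drawn double, C4-C6 and C2-C8 are drawn single, and C7-C9 is drawn double where the alkyne had a triple bond.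

The forecaster reasoned that both partners were short of electrons. It judged the cyano-bearing diene a poor donor and the alkyne strongly activated. The usual pairing of donor and acceptor would then be weak, and that should make the climb harder. The forecaster mistakenly reasoned that the nitro group made C9 the most electrophilic carbon of the alkyne, though a nitro group in fact makes the far carbon, here C7, the electrophilic one. It thought the cyano group pulled density toward its own end of the diene. C8 should then be the more nucleophilic diene carbon, and C8-C9 should be the shorter forming bond at the transition state. C4-C7 was expected to stay the longer one. The forecaster expected a strongly exothermic step. The forecaster concluded that the transition state should come early, with long forming bonds and a geometry close to the separated molecules.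

Now to the calculated path. Along the path the bonds change in one stage, and the saddle point carries a single imaginary frequency of 303i cm-1. On the side of the trifluoromethyl group the optimised structure has C4-C7 measuring 2.25 Å at the transition state. The forecast of 2.45 Å for C4-C7 was 0.20 Å too long. At the nitro end the calculation has C8-C9 measuring 2.41 Å. The forecast of 2.15 Å for C8-C9 was 0.26 Å too short. For scale, the same two bonds come to C4-C7 measuring 1.54 Å at the product end of the path and C8-C9 measuring 1.53 Å.

How far have the bonds come? The bond orders are of Wiberg's kind, in the IAO basis and the charges are IAO charges, at B3LYP-D3(BJ)/def2-SVP. The two new bonds stand at C4-C7 with a bond order of 0.29 at the transition state and C8-C9 with a bond order of 0.20. In the ring of partner A the calculation has C6-C2 with a bond order of 1.27, C4-C6 with a bond order of 1.42 and C2-C8 with a bond order of 1.56. The alkyne carbons of partner B show C7-C9 with a bond order of 2.41. C4-C7 has made 29% of its change in bond order, and C8-C9 has made 20% of its change in bond order. On average the two forming bonds stand at 24% of their change in bond order. The blind forecast that the transition state would be early holds: this is an early transition state.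

Next, the frontier orbitals. Partner A has the HOMO of partner A at -6.8 eV at B3LYP-D3(BJ)/def2-SVP and the LUMO of partner A at -1.7 eV at B3LYP-D3(BJ)/def2-SVP. Partner B has the HOMO of partner B at -8.9 eV at B3LYP-D3(BJ)/def2-SVP and the LUMO of partner B at -3.7 eV at B3LYP-D3(BJ)/def2-SVP. The gap from the HOMO of partner A to the LUMO of partner B at B3LYP-D3(BJ)/def2-SVP, 3.1 eV, is smaller than the gap from the HOMO of partner B to the LUMO of partner A at B3LYP-D3(BJ)/def2-SVP, 7.2 eV. Across the pair, partner A has given up 0.21 e of charge at the transition state, and partner B has taken up 0.21 e of charge at the transition state.

That leaves the energy, starting with what it costs to bend the two molecules into shape. Energies are given in electronic energy at ωB97M-V/def2-TZVP//B3LYP-D3(BJ)/def2-SVP in the gas phase and a barrier is counted from the separated molecules, unless something else is named. The electronic distortion energy of partner A at B3LYP-D3(BJ)/def2-SVP in the gas phase, 9.7 kcal/mol, and that of partner B, 9.9 kcal/mol, are about the same. Against that bending stands an electronic interaction energy of -18.6 kcal/mol between the two distorted partners at the transition state at B3LYP-D3(BJ)/def2-SVP in the gas phase. Over the whole step the calculation has a -56.9 kcal/mol reaction energy at ωB97M-V/def2-TZVP//B3LYP-D3(BJ)/def2-SVP in the gas phase, in electronic energy, between the separate, relaxed molecules of the two sides. Then the barrier itself. Level after level on the same structures (the saddle point and the minima on both sides, from B3LYP-D3(BJ)/def2-SVP), the barrier in electronic energy above the separated molecules in the gas phase reads 4.5 kcal/mol at B3LYP-D3(BJ)/def2-TZVP, 4.0 kcal/mol at M06-2X/6-311+G(d,p) and 6.5 kcal/mol at ωB97M-V/def2-TZVP. The blind forecast of 17.0 kcal/mol for the barrier in electronic energy above the separated molecules at ωB97M-V/def2-TZVP//B3LYP-D3(BJ)/def2-SVP in the gas phase was 10.5 kcal/mol too high.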